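Notes to self on one pair. Start from the drawing of `C[C:6](=O)[O:5]/[C:3](C)=[N:4]/c1ccncc1`: C3 carries a methyl group, is double-bonded to N4 and single-bonded to O5, and O5 links on to C6, the carbonyl carbon of an acetyl group. N4 bears the 4-pyridyl group. The partner, `COC/[N:4]=[C:3](\C)[O:5][C:6](C)=O`, has the same arrangement at C3, O5 and C6, with a methoxymethyl group on N4. The step as drawn for the 4-pyridyl member is `C[C:6](=O)[O:5]/[C:3](C)=[N:4]/c1ccncc1>>C[C:6](=O)[N:4](c1ccncc1)[C:3](C)=[O:5]`. N4-C6 forms and O5-C6 breaks, while C3-O5 rises to a double bond and C3-N4 drops to a single bond. The acetyl group thus moves from O5 to N4. The one change sits directly on N4, an end of the forming bond.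

The forecaster argued that the group on N4 would matter through the nucleophilicity of the nitrogen lone pair and the ease of bending N4 toward C6. It reasoned that the 4-pyridyl ring would draw that lone pair into conjugation and leave a weaker nucleophile. It thought that bending out of conjugation should cost the 4-pyridyl member stabilization that it enjoys in the reactant. The forecaster expected the methoxymethyl group to leave the lone pair localized and N4 free to bend. The forecaster concluded that the methoxymethyl member would have the lower barrier. It also guessed a size for the gap between the two.

Unless something else is named, an energy here is an electronic energy at ωB97M-V/def2-TZVP on geometries from B3LYP-D3(BJ)/def2-SVP in the gas phase, and a barrier is counted from the reactant at its lowest located minimum. The blind forecast that the methoxymethyl member would have the lower barrier holds: the barrier in electronic energy above the reactant at its lowest located minimum at ωB97M-V/def2-TZVP//B3LYP-D3(BJ)/def2-SVP in the gas phase for the 4-pyridyl member, 21.1 kcal/mol, is higher than that for the methoxymethyl member, 18.2 kcal/mol. On the size of the gap, the blind forecast of 4.0 kcal/mol for the gap by which the methoxymethyl member would lie below the other, both barriers taken in electronic energy above the reactant at its lowest located minimum at ωB97M-V/def2-TZVP//B3LYP-D3(BJ)/def2-SVP in the gas phase, came out 1.1 kcal/mol too large, which counts as a hit. For the pair as a whole, the barrier in electronic energy above the reactant at its lowest located minimum at ωB97M-V/def2-TZVP//B3LYP-D3(BJ)/def2-SVP in the gas phase of the 4-pyridyl member lies 2.9 kcal/mol above that of the methoxymethyl member.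

Now the transition states of the two members. Charges are IAO charges and bond orders are Wiberg bond orders in the IAO basis, at B3LYP-D3(BJ)/def2-SVP. N4 carries the changed group. At that atom, the charge on N4 at the transition state of the methoxymethyl member, -0.34 e, is more negative than that at the transition state of the 4-pyridyl member, -0.28 e. Then the two bonds N4-C6 and O5-C6, and how evenly they change: the synchronicity at the transition state of the methoxymethyl member, 0.92, is larger than that at the transition state of the 4-pyridyl member, 0.84. The two members are about the same in the mean share of their change in bond order that the two forming and breaking bonds have made, the charge on O5 and the charge on C6, all at the transition state. The transition state is central in both members. As for where each step ends, the reaction energy in electronic energy between the separate, relaxed molecules of the two sides at ωB97M-V/def2-TZVP//B3LYP-D3(BJ)/def2-SVP in the gas phase for the 4-pyridyl member, -10.0 kcal/mol, is higher than that for the methoxymethyl member, -17.6 kcal/mol. One more pair of barriers to keep: the barrier in electronic energy above the reactant at its lowest located minimum at B3LYP-D3(BJ)/def2-SVP in the gas phase for the methoxymethyl member, 16.4 kcal/mol, is lower than that for the 4-pyridyl member, 18.1 kcal/mol.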